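How high is the barrier for this step? I turn to the drawing: `[CoH:3]<-1(<-[C-:5]#[O+])(<-[C-]#[O+])(<-[CH:4](=[CH2:6]1)OC(=O)N1[C@H](C=C)CC(=O)c2c1cccc2C)<-[P:1](C)(C)C>>[Co:3](<-[P:1](C)(C)C)(<-[C-:5]#[O+])([CH2:6][CH2:4]OC(=O)N1c2c(c(ccc2)C)C(C[C@H]1C=C)=O)<-[C-]#[O+]`. The ligands of Co3 at the start include trimethylphosphine and two carbon monoxide ligands. Co3 also carries H3 and holds the alkene C4-C6 side-on. What happens here is a hydride shift from cobalt to the inner carbon of a bound alkene. C4 bears the carbamate oxygen, and C6 is the terminal carbon. The carbamate nitrogen sits in a six-membered ring with a ketone and a vinyl group, fused to a methylated benzene ring. A neural network potential named OrbMol v2 yielded both energies and geometries; OrbMol v2 aims to copy ωB97M-V/def2-TZVPD, and a small network taught at this level on like steps corrected energies and geometries alike. C4-H3 forms while Co3-H3 and Co3-C4 turn into an agostic contact. The end form is a cobalt alkyl, with Co3 bonded to C6. I look at the metal next. At the start the alkene is already lined up with the bond from Co3 to H3. At the start P1 stands opposite H3 on Co3, and at the end it still stands opposite H3. At the end H3 and C4 are held by Co3 in an agostic contact, which the drawing does not show.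

The forecaster saw the structures, the type of step, the method and a remark on the start, but no number. The forecaster judged that the strongly donating phosphine pushed electron density into the Co3-H3 bond, weakening it and leaving H3 more hydridic, and it expected an easy migration. It reasoned that the carbonyl ligands kept cobalt from holding the alkene too tightly. It judged C4 more crowded and, with its oxygen donor, less receptive to hydride, which it expected to raise the barrier a little above that of a simple alkene. It reasoned that the ring of Co3, C6, C4 and H3 carried only a modest cost. For the product it expected an electron-deficient alkyl, roughly thermoneutral or slightly uphill, with a contact from a neighbouring carbon-hydrogen bond or the carbamate oxygen recovering some stabilisation. It expected a fairly central saddle point, still hydride-like, with H3 bridging, Co3-H3 stretched and C4-H3 still long.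

Now I read the calculation. Numbers mean gas-phase electronic energy, measured from the starting form. I find a barrier that comes to 1.8 kcal/mol. The barrier comes from one starting conformer. For the barrier the forecast stood at 10.0 kcal/mol, 8.2 kcal/mol too high. Where does the step end? The step ends 1.2 kcal/mol below its start. For end minus start the guess stood at 2.0 kcal/mol, 3.2 kcal/mol too high. I also read 3.0 kcal/mol for the reverse step. In one direction, forward or back, the barrier lies near the method's error.

How far has H3 travelled at the top? C4-H3 is 1.59 Å at the top and 1.22 Å at the finish. For C4-H3 in the transition structure the guess was 1.62 Å, 0.03 Å too long. I turn to the bond that gives up H3. Co3-H3 runs from 1.48 Å at the outset to 1.50 Å at the top and to 1.63 Å at the finish. The forecast of 1.56 Å for Co3-H3 at the saddle was 0.06 Å too long. Then I check the carbon that takes it. At the top Co3-C4 comes to 2.10 Å; it is 2.15 Å at the outset and 2.12 Å at the finish. C4-C6 goes from 1.37 Å through 1.40 Å at the top to 1.46 Å. Co3-C6 goes from 2.05 Å at the top to 1.97 Å at the finish. The other ligands on Co3 come last. Co3-P1 goes from 2.18 Å through 2.15 Å at the top to 2.13 Å. At the outset Co3-C5 is 1.76 Å, at the top 1.78 Å, at the finish 1.82 Å.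

Some notes stay with these values. The electronic energies include no zero-point energy, while a hydrogen moves in this step. All three points were treated as singlets. Forms with the ligands rearranged were not computed. No other reactive group of the molecule was tried. I end on the frame. This is one step of the cycle, from a complex taken as formed. The calculation did not choose which carbon ends on cobalt; the drawing set it.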